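What does a reader with only the structures think first? The drawing is `C[Si:1](C)(c1ccc(C#N)cc1)[CH2:6][C:9]#[N:8]>>C[Si:1](C)(c1ccc(C#N)cc1)[N:8]=[C:9]=[CH2:6]`. The forecaster thought of a silyl group moving along a nitrile, with silicon leaving the carbon for the nitrogen at the far end. The step drawn here, read from left to right, is a 1,3 shift of silicon from carbon to nitrogen in alpha-silyl nitriles.

What can be read off the drawing needs no calculation. Si1 starts on C6, and C6 carries the nitrile carbon C9, which is tied to N8. Si1 ends on N8. So Si1-C6 breaks and Si1-N8 forms, C6-C9 rises to a double bond, and the triple bond C9-N8 becomes a double bond. The two methyl groups and the cyanophenyl ring stay on Si1 throughout.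

What should the transition state look like? The forecaster pictured silicon holding C6 and N8 at once, with both bonds partial. At that point Si1-C6 should be stretched beyond a normal single bond, and Si1-N8 should lie within bonding range yet remain longer than a finished bond. The forecaster reasoned that the bond gained and the nitrile given up would nearly balance. It concluded that the transition state should sit about midway.

What should the climb cost? The forecaster reasoned that silicon would accept a fifth neighbour far more readily than carbon would. The cyano group on the ring was thought to make silicon more willing to take the nitrogen lone pair, and that should trim the barrier somewhat. The forecaster expected a barrier all the same.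

Those are expectations, and each needs its number. The height of the climb comes first, and it needs a convention: unless something else is named, an energy here is a free energy (harmonic, 1 atm) at ωB97M-V/def2-TZVP on geometries from B3LYP-D3(BJ)/def2-SVP in the gas phase and a barrier is counted from the minimum at the reactant end of the path. Does that height depend on the method, or is one value enough? On the geometries optimised at B3LYP-D3(BJ)/def2-SVP, the saddle point's and those of the minima on both sides, the barrier in free energy (harmonic, 1 atm) above the minimum at the reactant end of the path in the gas phase comes to 53.7 kcal/mol at B3LYP-D3(BJ)/def2-SVP, 54.6 kcal/mol at B3LYP/6-31G(d), 53.2 kcal/mol at M06-2X/6-311+G(d,p), 52.6 kcal/mol at PBE0-D3(BJ)/def2-SVP and 51.7 kcal/mol at ωB97M-V/def2-TZVP. The blind forecast of 31.0 kcal/mol for the barrier in free energy (harmonic, 1 atm) above the minimum at the reactant end of the path at ωB97M-V/def2-TZVP//B3LYP-D3(BJ)/def2-SVP in the gas phase turned out 20.7 kcal/mol too low.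

How far does a continuum medium move it? The barrier, counted from the reactant at its lowest located minimum, rises by 1.7 kcal/mol on the way from the gas phase into the SMD (solvation model based on density) continuum model of acetonitrile, at B3LYP-D3(BJ)/def2-SVP, in electronic energy. The barrier, counted from the reactant at its lowest located minimum, moves by 0.7 kcal/mol on the way from the gas phase into the SMD (solvation model based on density) continuum model of toluene, at B3LYP-D3(BJ)/def2-SVP, in electronic energy: the two values count as about the same. And the two ends of the path, how do they compare? The calculation gives a 7.7 kcal/mol reaction energy at ωB97M-V/def2-TZVP//B3LYP-D3(BJ)/def2-SVP in the gas phase, in free energy (harmonic, 1 atm), between the minima at the two ends of the path. At this level the step is more uphill than the near balance that the forecaster expected.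

Now the saddle point itself, one bond at a time. What has to be known about the breaking bond is how far it has stretched. The optimised structures start from Si1-C6 at 1.92 Å at the reactant end of the path and reach Si1-C6 at 2.50 Å at the transition state. The forecast of 2.22 Å for Si1-C6 turned out 0.28 Å too short. The forming bond needs both ends of its story too. Its finished form has Si1-N8 at 1.77 Å at the product end of the path, and the saddle point has Si1-N8 at 2.25 Å at the transition state. The forecast of 2.05 Å for Si1-N8 turned out 0.20 Å too short.

Lengths leave open how far each bond has come, so a second measure is needed. The charges are IAO charges and the bond orders are of Wiberg's kind, in the IAO basis, at B3LYP-D3(BJ)/def2-SVP. The two bonds to silicon carry a bond order of 0.22 for Si1-N8 at the transition state and a bond order of 0.22 for Si1-C6. The other two bonds show a bond order of 1.34 for C6-C9 and a bond order of 2.32 for C9-N8. What does that come to as a share of each change? Si1-N8 stands at 25% of its change in bond order, and Si1-C6 stands at 75% of its change in bond order.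

Has charge shifted on C6 and on N8? C6 has a charge of -0.56 e on C6 at the reactant end of the path and a charge of -0.53 e on C6 at the transition state. N8 has a charge of -0.26 e on N8 at the reactant end of the path and a charge of -0.38 e on N8 at the transition state.

Is the path a single event? The path runs in one stage. How do the two changes to silicon combine? The two forming and breaking bonds have made 50% of their change in bond order on average at the transition state, with a synchronicity of 0.50 at the transition state. The blind forecast that the transition state would be central holds: the transition state is central.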